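`C[N-:2][N+:6]#[C:3]C(F)(F)F.C/[CH:8]=[CH:9]/CO`

Two bonds have to form in this step: C3-C8 and N2-C9. Both link `C[N-:2][N+:6]#[C:3]C(F)(F)F` to an alkene partner. In that first molecule, N2 carries a methyl group and a formal negative charge, N6 a formal positive charge, and C3 the trifluoromethyl group. C8-C9 drops to a single bond, and C3-N6, drawn triple in the reactant, is drawn double in the product. The new ring has five atoms: N2, N6, C3, C8 and C9.

Two alkene partners are compared. In `C/[CH:8]=[CH:9]/CO` the group on C9 is hydroxymethyl, and in `C/[CH:8]=[CH:9]/C` it is methyl; C8 carries a methyl group in both. The varied group therefore sits directly on an atom that gains a bond: C9, the end of the double bond that takes up N2. Its neighbour C8 takes up C3. The hydroxymethyl group places an oxygen atom on the carbon attached to C9. What does this one exchange do to the barrier? Does it touch the new bond at its own atom, the new bond at C8, or both? And where does each step end?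

For the energies, the level is ωB97M-V/def2-TZVP//B3LYP-D3(BJ)/def2-SVP in the gas phase and the energies are given in electronic energy, unless something else is named; a barrier is counted from the separated molecules. In the calculation, from the methyl member to the hydroxymethyl member the barrier in electronic energy above the separated molecules at ωB97M-V/def2-TZVP//B3LYP-D3(BJ)/def2-SVP in the gas phase goes down by 2.7 kcal/mol, from 7.3 kcal/mol to 4.6 kcal/mol.

Now the two transition states. By bond order is meant the Wiberg bond order in the IAO basis, at B3LYP-D3(BJ)/def2-SVP. The transition state is early in both members. The varied group stands on C9. The next bond to ask about is N2-C9, the one that reaches that atom. N2-C9 at the transition state of the methyl member, 2.62 Å, is shorter than that bond at the transition state of the hydroxymethyl member, 2.71 Å. The other new bond joins C3 to C8. The hydroxymethyl member has 2.21 Å for C3-C8 and 2.71 Å for N2-C9 at the transition state of the hydroxymethyl member. The methyl member has 2.24 Å for C3-C8 and 2.62 Å for N2-C9 at the transition state of the methyl member. How far has each new bond come in its bond order? The two members are about the same in the C3-C8 distance, the share of its change in bond order that C3-C8 has made and the share of its change in bond order that N2-C9 has made, all at the transition state.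

Each step ends in the five-membered ring, and the reaction energy in electronic energy between the separate, relaxed molecules of the two sides at ωB97M-V/def2-TZVP//B3LYP-D3(BJ)/def2-SVP in the gas phase for the methyl member, -75.4 kcal/mol, is higher than that for the hydroxymethyl member, -77.9 kcal/mol. One further comparison concerns the barrier itself: the barrier in electronic energy above the separated molecules at B3LYP-D3(BJ)/def2-SVP in the gas phase for the hydroxymethyl member, -2.2 kcal/mol, is lower than that for the methyl member, 2.1 kcal/mol.

And the N2-C9 distance at the transition state, how does it go with the barrier in this pair?

In this pair the lower barrier in electronic energy above the separated molecules at ωB97M-V/def2-TZVP//B3LYP-D3(BJ)/def2-SVP in the gas phase goes with the longer N2-C9 distance at the transition state.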